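I start with what the forecaster had. It could see the structures, the bonds that change, the level and the medium. It could see no number of the calculation. Here is the step: `CCOC(=O)[C@H](C#N)[C@H](c1ccccc1[S@@:3]([CH2:4][CH:2]=[CH2:9])=[O:5])c1cccc2ccccc12>>[CH:2](=[CH2:4])[CH2:9][O:5][S:3]c1c(cccc1)[C@H](c1cccc2c1cccc2)[C@@H](C#N)C(OCC)=O`.

I read the labels. In the reactant S3 carries O5 and C4. C4 is bonded to C2, and C2 is double-bonded to C9. In the product O5 stands between S3 and C9. C9 is bonded to C2, and C2 is double-bonded to C4. So C9-O5 forms and C4-S3 breaks. C2-C4 turns into a double bond. C9-C2 becomes a single bond, and so does S3-O5.

As drawn, the step is a [2,3]-sigmatropic shift of an allyl sulfoxide.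

Now the forecaster's thinking. The forecaster reasoned that the sulfur-carbon bond was weak. It argued that the polarised sulfur-oxygen unit would offer a well-placed nucleophilic oxygen. The forecaster concluded that both points should hold the barrier down. The forecaster thought that the aryl group on sulfur would lower the barrier a little. It reasoned that the ortho substituent was remote from the allyl fragment and would have only a small effect. The forecaster pictured a transition state with considerable allyl-fragment character. It reasoned that the large size of sulfur would make C4-S3 long at the saddle point. The forecaster expected C9-O5 to be well above its final length there.

Now I turn to the calculation. Behind the structures and energies stands a neural network potential, OrbMol v2. Gas-phase electronic energy is meant, counted from the path's first minimum.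

How high is the climb? The computation gives a barrier that comes to 22.3 kcal/mol. The blind guess of 22.0 kcal/mol for the barrier lay 0.3 kcal/mol too low. A single starting conformer stands behind the barrier.

Then the overall balance. For the step I note a -3.5 kcal/mol reaction energy from the first minimum to the last.

Next I want the bond orders. Bond orders are of Wiberg's kind, from GFN2-xTB. The sulfur-oxygen link has an S3-O5 bond order of 1.61 in the transition structure. The allyl frame has a C2-C4 bond order of 1.51 and a C9-C2 bond order of 1.45. The two bonds that form and break have a C9-O5 bond order of 0.33 and a C4-S3 bond order of 0.35.

Now the lengths. I take the bond that breaks. The reactant has C4-S3 at 1.84 Å at the reactant end of the path. The saddle point has C4-S3 measuring 2.47 Å in the transition structure. The forecast of 2.40 Å for C4-S3 turned out 0.07 Å too short.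

I turn to the bond that forms. The product has a C9-O5 separation of 1.44 Å at the path's end. The saddle point shows C9-O5 measuring 2.04 Å at the saddle point. The guess of 2.10 Å for C9-O5 turned out 0.06 Å too long. The potential was built to copy ωB97M-V in def2-TZVPD. One shift fitted to DFT on like steps lowered the energy of the saddle point by three tenths of a kcal/mol. The sign of the gas-phase reaction energy is no guide to solution, where an allylic sulfoxide is as a rule favoured over its sulfenate, though less so with an electron-poor ring on sulfur.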